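`C[C:1](C)=[O+:6][O-:7].C1COC(C[OH:4])O1>>C[C:1](C)([O:6][OH:7])[O:4]CC1OCCO1`

`C[C:1](C)=[O+:6][O-:7].FC(F)C[OH:4]>>C[C:1](C)([O:6][OH:7])[O:4]CC(F)F`

The pair shown is made of two reactions of a single class: each time, from left to right as drawn, an addition of the O-H bond of a single water or alcohol molecule across a carbonyl oxide, computed in the gas phase.

The single change from one member to the other is the group on the methylene carbon of the alcohol: a 1,3-dioxolan-2-yl ring in the 1,3-dioxolan-2-yl member, a difluoromethyl group in the difluoromethyl member. On the left-hand side of each reaction stand two separate molecules: the alcohol, whose oxygen O4 carries the hydrogen H4, and a carbonyl oxide in which C1 bears two methyl groups and a double bond to the positively charged O6, itself bound to the negatively charged O7. On the right-hand side stands one neutral molecule, in which C1 is bound to O4 and O6, and O7 carries the former H4. In both reactions, C1-O4 forms, joining the two molecules, and O7-H4 forms. The O4-H4 bond breaks, and C1-O6 drops to a single bond. The changed group stands on none of these atoms. On the left-hand side it is attached to the methylene carbon next to O4, and that carbon stands between the group and O4. On the right-hand side it keeps this attachment, and seen from C1 the group lies beyond O4 and the methylene carbon.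

What is compared throughout is the electronic reaction energy in the gas phase; the same structures, those optimised at B3LYP-D3(BJ)/def2-SVP, are used at both levels; a difference of 1.0 kcal/mol or less is too close to call; above that, the lower reaction energy is the more negative or less positive one; right-hand side less left-hand side, taken between the separate, relaxed molecules of the two sides: that is either member's reaction energy.

The 1,3-dioxolan-2-yl member has a reaction energy of -47.7 kcal/mol at B3LYP-D3(BJ)/def2-SVP, the difluoromethyl member one of -41.1 kcal/mol; the two differ by 6.6 kcal/mol, with the 1,3-dioxolan-2-yl member the lower.

At ωB97M-V/def2-TZVP the 1,3-dioxolan-2-yl member shows a reaction energy of -46.3 kcal/mol, the difluoromethyl member one of -40.8 kcal/mol; the two differ by 5.5 kcal/mol, with the 1,3-dioxolan-2-yl member the lower.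

Subtracting the 1,3-dioxolan-2-yl member's reaction energy from the difluoromethyl member's gives the energy of a formal exchange: the difluoromethyl member's reaction forwards, the 1,3-dioxolan-2-yl member's backwards.

Putting ωB97M-V/def2-TZVP in place of B3LYP-D3(BJ)/def2-SVP shifts the 1,3-dioxolan-2-yl member's reaction energy by +1.4 kcal/mol and the difluoromethyl member's by +0.3 kcal/mol; the difference was +6.6 kcal/mol and becomes +5.5 kcal/mol: a change of 1.1 kcal/mol.

From 119 reactions of this class 156 pairs were formed and counted: one reaction energy shifts by 1.4 kcal/mol and a pair's difference by 1.1 kcal/mol (median sizes); in eight pairs out of ten the difference changes by 1.8 kcal/mol at most; a lower member can be named at B3LYP-D3(BJ)/def2-SVP in 99 pairs: at ωB97M-V/def2-TZVP the same member is lower in 85, the other in 1, and the call is too close in 13; the pairs counted for the class include this pair.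

If a pair is a new one of this class, the difference at ωB97M-V/def2-TZVP can be put equal to the one at B3LYP-D3(BJ)/def2-SVP, a rule that is off by 1.8 kcal/mol or less eight times out of ten; the ranking is kept in 85 of 99 ranked pairs; one reaction energy alone shifts by 1.4 kcal/mol in the median, more than the 1.1 kcal/mol of a difference but short of double; whether either level is right in itself, these counts do not say.

In this pair the difference changes by 1.1 kcal/mol, within the rule's 1.8 kcal/mol; at B3LYP-D3(BJ)/def2-SVP as at ωB97M-V/def2-TZVP, the lower reaction energy belongs to the 1,3-dioxolan-2-yl member.

How often such an estimate holds was counted on some computed cases of the class; for further cases it may hold less often.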